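`CCC/C(C)=[C:8]1\[CH2:4][C:1](=O)[O:7]1`

C8 carries a double bond to an outer carbon that bears a methyl and a propyl group. C4 is a bare methylene lying between C8 and C1. C1 holds a carbonyl oxygen and is tied to O7, and O7 is tied back to C8. The ring so drawn has four members. The whole step as drawn: `CCC/C(C)=[C:8]1\[CH2:4][C:1](=O)[O:7]1>>CCCC(C)=[C:8]=[O:7].O=[C:1]=[CH2:4]`. As drawn, from left to right, this step is a [2+2] cycloreversion of a 4-alkylidene beta-lactone to two ketenes. C4-C8 and C1-O7 break, and C4-C1 and O7-C8 each rise to a double bond. The two fragments are `CCCC(C)=C=O` and `C=C=O`.

What could anyone say of this step from the drawing alone? The forecaster pictured the step as a ketene dimerization run backward. It reasoned that C4-C8 would form first in that dimerization and that C1-O7 would close afterward. It concluded that the weaker and more polar C1-O7 should loosen first while C4-C8 should stretch later. The forecaster expected a single transition state because an incipient zwitterion should be too poorly stabilized to survive. The forecaster judged the overall process endothermic, so the transition state should sit late. The forecaster reasoned that opening the ring should help but that sacrificing two sigma bonds should keep the barrier high.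

Each of those claims needs testing against the calculation, and the terms come first. Unless something else is named, an energy here is an electronic energy at B3LYP-D3(BJ)/def2-SVP in the gas phase, and a barrier is counted from the minimum at the reactant end of the path. Bond orders are Wiberg bond orders in the IAO basis.

Now the bonds themselves: how much of C1-O7 is left on the climb, and how much of C4-C8? At 50% of the stretch of the path in which the bonds change the electronic energy at B3LYP-D3(BJ)/def2-SVP in the gas phase is 50.6 kcal/mol above the minimum at the reactant end of the path, with C4-C8 at 1.58 Å (bond order 0.82), C1-O7 at 2.31 Å (0.24).

Where exactly is the saddle point? The transition state comes at 58% of the stretch of the path in which the bonds change. The blind forecast that the transition state would be late does not hold: judged by how far the bond changes have come at the transition state, 56% on average (under 40% early, over 60% late), the transition state is central; the per cent of the stretch says where it lies on the way, which is another measure.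

How high is that saddle point? The climb comes out as a 54.3 kcal/mol barrier in electronic energy above the minimum at the reactant end of the path at ωB97M-V/def2-TZVP//B3LYP-D3(BJ)/def2-SVP in the gas phase. On the path itself the calculation has a 51.4 kcal/mol barrier in electronic energy above the minimum at the reactant end of the path at B3LYP-D3(BJ)/def2-SVP in the gas phase. The blind forecast of 46.0 kcal/mol for the barrier in electronic energy above the minimum at the reactant end of the path at B3LYP-D3(BJ)/def2-SVP in the gas phase came out 5.4 kcal/mol too low.

Do C1-O7 and C4-C8 move together, or does one of them go first? The blind forecast that C1-O7 would change before C4-C8 along the path holds: along the path C4-C8 lags behind C1-O7. C1-O7 reaches half of its change at 30% of the stretch of the path in which the bonds change, and C4-C8 reaches half of its change at 71% of that stretch.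

Does the path pause anywhere on the way across? The blind forecast that the path would run in one stage holds: the path runs in one stage.

What is left of C4-C8 and C1-O7 at the last point worth checking? At 98% of the stretch of the path in which the bonds change the electronic energy at B3LYP-D3(BJ)/def2-SVP in the gas phase is 39.3 kcal/mol above the minimum at the reactant end of the path, with C4-C8 at 2.42 Å (bond order 0.10), C1-O7 at 2.83 Å (0.02). The point at 98% of that stretch is not the path's end: its energy stands 14.1 kcal/mol above the minimum at the product end of the path. The step has a reaction energy in electronic energy between the minima at the two ends of the path at B3LYP-D3(BJ)/def2-SVP in the gas phase that comes to 25.2 kcal/mol.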